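`CC(=O)[N-:4]/[N+:5](C)=[N:7]/C.FC[C:3]#[CH:1]>>CC(=O)[N:4]1[N:5](C)[N:7](C)[CH:1]=[C:3]1CF`

`CC[N-:4]/[N+:5](C)=[N:7]/C.FC[C:3]#[CH:1]>>CC[N:4]1[N:5](C)[N:7](C)[CH:1]=[C:3]1CF`

One class holds both reactions shown: taken from left to right as drawn, either one is a 1,3-dipolar cycloaddition of an azimine to an alkyne.

The alkyne is the same in both reactions: C1 is its end carbon, bearing a hydrogen, and C3 carries the fluoromethyl group. The other molecule on the left-hand side is, in both, an open chain of three nitrogens, N4, N5 and N7, with one methyl group on N5 and another on N7. N5 carries a formal positive charge, N4 a formal negative charge, and a double bond joins N5 and N7. On the right-hand side of each reaction stands a single molecule, a five-membered ring of N4, N5, N7, C1 and C3. Two bonds form: N7-C1 and N4-C3. N7-N5 drops to a single bond, C1-C3 drops to a double bond, and the formal charges on N4 and N5 are gone. One group is changed from one member to the other. The acetyl member has an acetyl group on N4, attached through its carbonyl carbon; the ethyl member has an ethyl group there. On both sides of each reaction, that group stands directly on N4, one of the atoms whose bonds change.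

The same structures, those optimised at B3LYP-D3(BJ)/def2-SVP, are used at both levels; what is compared throughout is the electronic reaction energy in the gas phase; either member's reaction energy is a difference between the separate, relaxed molecules of the two sides: right-hand side less left-hand side; lower means further towards the negative; at 1.0 kcal/mol or less apart, two reaction energies are too close to call.

Taken at B3LYP-D3(BJ)/def2-SVP, the reaction energy is -69.9 kcal/mol in the acetyl member's case and -58.7 kcal/mol in the ethyl member's: the acetyl member is lower in reaction energy by 11.2 kcal/mol.

The acetyl member has a reaction energy of -67.3 kcal/mol at ωB97M-V/def2-TZVP, the ethyl member one of -57.3 kcal/mol; the two differ by 10.0 kcal/mol, with the acetyl member the lower.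

On paper, the ethyl member's reaction forwards and the acetyl member's backwards add up to an exchange, whose energy is the ethyl member's reaction energy less the acetyl member's.

On going from B3LYP-D3(BJ)/def2-SVP to ωB97M-V/def2-TZVP the reaction energy of the acetyl member shifts by +2.6 kcal/mol, the one of the ethyl member by +1.4 kcal/mol; the difference between the two changes by 1.2 kcal/mol, from +11.2 kcal/mol to +10.0 kcal/mol.

For 570 pairs from 377 reactions of the class, one reaction energy shifts by 1.6 kcal/mol and a pair's difference by 1.1 kcal/mol (median sizes); in eight pairs out of ten the difference changes by 2.0 kcal/mol at most; of 447 pairs with a lower member at B3LYP-D3(BJ)/def2-SVP, that member is still the lower at ωB97M-V/def2-TZVP in 417, the other one in 1, and the call is too close in 29; this pair was itself counted.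

For one more pair from the class, estimate the difference at ωB97M-V/def2-TZVP by the one at B3LYP-D3(BJ)/def2-SVP; eight times out of ten the two lie within 2.0 kcal/mol; of the 447 ranked pairs the ranking survives in 417; for a single reaction energy the median shift is 1.6 kcal/mol, above the difference's 1.1 kcal/mol yet under two times that; the 2.0 kcal/mol reflects how the differences scatter, not how accurate either level is.

The rule, applied to this pair, misses by 1.2 kcal/mol, within the 2.0 kcal/mol allowed; the ranking is the same both times: the acetyl member lies lower at B3LYP-D3(BJ)/def2-SVP and at ωB97M-V/def2-TZVP.

How often such an estimate holds was counted on some computed cases of the class; for further cases it may hold less often.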